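Look at `CC(=O)CN(C)C(C)=O` beside `CC(=O)OC1(C)CN1C` and ask yourself what you would say with nothing else in hand. The forecaster thought at once of an acetyl group passing from nitrogen to oxygen while a small ring closes.

Let us read the drawing before we follow that thought. With labels the step is `C[C:9](=O)[N:1](C)C[C:8](C)=[O:5]>>C[C:9](=O)[O:5][C:8]1(C)C[N:1]1C`. N1-C8 forms, and this closes a three-membered ring. C9-O5 forms, which makes the ester group. N1-C9 breaks, and with it the amide is gone. C8-O5 drops to a single bond. How many atoms take part in the exchange? Four, namely N1, C8, O5 and C9, and they make up a ring of four at the transition state.

Now the reasoning from the structures alone. The forecaster reasoned that the amide bond is strong and that the nitrogen would have to give up its conjugation with the acetyl group to attack the ketone carbon. The forecaster argued that closing a three-membered ring would be costly, and it reasoned that a medium without solvent would do nothing to ease a polar crossing point. From all this the barrier was expected to be high. What of the position on the path? The forecaster judged that the step should run strongly against the energy, so the transition state was expected to be late. For the geometry, the forecaster pictured the new bond from nitrogen to the ketone carbon as partly made. The old amide bond was expected to be stretched but still present, since the forecaster thought that the acetyl carbon would be gripped by both heteroatoms as it passes between them.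

Then to the calculation itself, geometry to begin with. At the saddle point the calculation gives N1-C8 at 1.56 Å and C9-O5 at 1.85 Å and N1-C9 at 1.67 Å at the transition state. For reference you can set beside these N1-C9 at 1.38 Å at the reactant end of the path, and then N1-C8 at 1.42 Å at the product end of the path. The saddle point has a single imaginary frequency of 413i cm-1, and of the stretching of the three forming and breaking bonds in the imaginary mode, C9-O5 makes up 63%.

How far has each bond come? A word on the measure: bond orders are Wiberg bond orders in the IAO basis and charges are IAO charges, at B3LYP-D3(BJ)/def2-SVP. By that measure N1-C8 has made 74% of its change in bond order at the transition state, while N1-C9 has made 46% of its change in bond order. For the ester bond, C9-O5 has made 37% of its change in bond order. In the calculation on average the three forming and breaking bonds stand at 52% of their change in bond order. On the course of the path, along the path the bonds change in one stage.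

Now you need an energy, and with it a convention: the level is ωB97M-V/def2-TZVP//B3LYP-D3(BJ)/def2-SVP in the gas phase and the energies are given in electronic energy, unless something else is named; a barrier is counted from the minimum at the reactant end of the path. The calculation gives a 59.1 kcal/mol barrier in electronic energy above the minimum at the reactant end of the path at ωB97M-V/def2-TZVP//B3LYP-D3(BJ)/def2-SVP in the gas phase. The two ends of the path are separated by a reaction energy of 22.0 kcal/mol in electronic energy between the minima at the two ends of the path at ωB97M-V/def2-TZVP//B3LYP-D3(BJ)/def2-SVP in the gas phase.

That leaves the verdicts, item by item. On the height of the climb: the blind forecast of 48.0 kcal/mol for the barrier in electronic energy above the minimum at the reactant end of the path at ωB97M-V/def2-TZVP//B3LYP-D3(BJ)/def2-SVP in the gas phase came out 11.1 kcal/mol too low. On the ring-closing bond: the blind forecast of 1.85 Å for N1-C8 at the transition state came out 0.29 Å too long. On the amide bond: the forecast of 1.75 Å for N1-C9 came out 0.08 Å too long, which counts as a hit. On where the saddle point lies along the path: the blind forecast that the transition state would be late does not hold: the transition state is central.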